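The groups at the reacting atoms can be read straight off the drawing: `CC(=O)[N-:3]/[N+:6](C)=[N:7]/C(F)(F)F.N#CC[C:9]#[CH:8]>>CC(=O)[N:3]1[N:6](C)[N:7](C(F)(F)F)[C:9](CC#N)=[CH:8]1`. The step drawn here, read from left to right, is a 1,3-dipolar cycloaddition of an azimine to an alkyne.

The azimine `CC(=O)[N-:3]/[N+:6](C)=[N:7]/C(F)(F)F` is an open chain of three nitrogens, running N3, N6, N7. N3 carries an acetyl group and the formal negative charge. N6, in the middle of the chain, carries a methyl group and the formal positive charge, and a double bond joins it to N7. N7 carries a trifluoromethyl group. The alkyne `N#CC[C:9]#[CH:8]` has its triple bond at the end of the molecule: C8 is the terminal carbon and bears one hydrogen, while C9 bears a cyanomethyl group, a methylene carbon with a cyano group on it. That cyano group stands apart from the reacting atoms and keeps its own triple bond.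

The two ends of the nitrogen chain meet the two carbons of the alkyne. N7, with its trifluoromethyl group, pairs with C9, the carbon with the cyanomethyl group. N3, with its acetyl group, pairs with C8, the carbon with the hydrogen. Two bonds form: N7-C9 and N3-C8. N7-N6 drops to a single bond, and C9-C8 drops to a double bond. At the saddle point N3, N6, N7, C9 and C8 form a ring of five atoms.

In the product `CC(=O)[N:3]1[N:6](C)[N:7](C(F)(F)F)[C:9](CC#N)=[CH:8]1` the two new bonds have closed a ring that holds a carbon-carbon double bond. Each of the three nitrogens now has three single bonds, and the formal charges are gone.

Electronic energies in the gas phase, barriers from the separated molecules; both levels on geometries from B3LYP-D3(BJ)/def2-SVP. At B3LYP/def2-SVP this step's barrier is 13.1 kcal/mol, at B3LYP-D3(BJ)/def2-SVP 5.0 kcal/mol: a move by -8.1 kcal/mol. Eight of ten of the 255 steps of its class computed alike show a move between -10.2 kcal/mol and -7.4 kcal/mol, with a median of -8.8 kcal/mol: this step lies inside that span. The barrier at B3LYP/def2-SVP with the class's median added came within 1.4 kcal/mol of the barrier at B3LYP-D3(BJ)/def2-SVP in eight of ten or more of these steps: allow for as much on a next step of the class. For this step too the sum came within the allowance: 4.3 kcal/mol, 0.7 kcal/mol from its barrier at B3LYP-D3(BJ)/def2-SVP. On the same geometries the more reliable ωB97M-V/def2-TZVP gives this step a barrier of 12.4 kcal/mol.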